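Student: When this allyl vinyl ether rearranges, what happens to each bond along the way, and how high is the hill?

Let us stand at the reactant end, with every bond still as drawn. The molecule is `CNC(=O)/[CH:3]=[CH:8]/[O:9][CH2:4][CH:6]=[CH2:5]`. Read the chain from the amide: the carbonyl carbon carries C3, C3 is double-bonded to C8, C8 is joined to the ether oxygen O9, O9 to the methylene carbon C4, C4 to C6, and C6 is double-bonded to the terminal carbon C5. The product is `CNC(=O)[C@@H:3]([CH2:5][CH:6]=[CH2:4])[CH:8]=[O:9]`. Comparing the two drawings tells us what must happen. C3-C5 forms, joining the two ends of the six-atom chain. O9-C4 breaks in the middle of it. C8-O9 rises to a double bond, giving the aldehyde. C4-C6 rises to a double bond, giving the new terminal alkene. C3-C8 drops to a single bond, and C6-C5 drops to a single bond. At the transition state the reacting atoms form a ring of six atoms, and the calculation finds it as a chair, with the amide carbonyl group s-cis to the reacting C3-C8 double bond.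

That leaves several questions open. Does the path run through one stage or through several? Where on it does the transition state lie? Which of the two sigma bonds has come further there? How high is the barrier?

Two conventions are needed. On bonding, by bond order is meant the Wiberg bond order in the IAO basis, by charge the IAO charge. On energies, energies are given in electronic energy at B3LYP-D3(BJ)/def2-SVP in the gas phase, unless something else is named, and a barrier is counted from the minimum at the reactant end of the path.

Start with the two sigma bonds at the beginning of the stretch: how distant are C3 and C5, and how intact is the ether link? In the calculation, at 1% of the stretch of the path in which the bonds change the electronic energy at B3LYP-D3(BJ)/def2-SVP in the gas phase is 15.0 kcal/mol above the minimum at the reactant end of the path, with C3-C5 at 2.68 Å (bond order 0.04), O9-C4 at 1.48 Å (0.87).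

Now to the shape of the whole route: the path has a single stage. The next thing to locate is the top of the hill, and the transition state lies at 38% of the stretch of the path in which the bonds change. As a description of its character, judged by how far the bond changes have come, the transition state is central.

Which of the two sigma bonds has come further at that point? The computed bond orders say that at the transition state, O9-C4 is further along than C3-C5. Each bond also has its own midpoint on the route. For the ether bond, O9-C4 is half changed at 35% of the stretch of the path in which the bonds change. For the new carbon-carbon bond, C3-C5 is half changed at 54% of that stretch.

Now the height. The saddle point stands for a 27.3 kcal/mol barrier in electronic energy above the minimum at the reactant end of the path at B3LYP-D3(BJ)/def2-SVP in the gas phase. A single-point energy on the same geometries yields a 32.1 kcal/mol barrier in electronic energy above the minimum at the reactant end of the path at ωB97M-V/def2-TZVP//B3LYP-D3(BJ)/def2-SVP in the gas phase.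

Finally, walk to the product side and look at the same two atom pairs again, asking whether C3 and C5 now sit at bonding distance and what remains between O9 and C4. There, at 97% of the stretch of the path in which the bonds change the electronic energy at B3LYP-D3(BJ)/def2-SVP in the gas phase is 1.8 kcal/mol below the minimum at the reactant end of the path, with C3-C5 at 1.62 Å (bond order 0.91), O9-C4 at 2.49 Å (0.03).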